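What did the forecaster have to work with? It had the drawn structures, the list of bonds that change, the level and the medium. It had no geometry, no bond order and no energy of the saddle point.

What do the structures show? The reactant `C[N:5](O)[CH2:9][CH2:1][C:4](N)=O` carries a chain of two methylene groups, C9 and C1, between the nitrogen N5 and the amide carbon C4. N5 also bears a methyl group and a hydroxyl group. On the product side stand two molecules, `[CH2:1]=[CH2:9]` and `C[N:5](O)[C:4](N)=O`. Between the two pictures C9-N5 breaks and C1-C4 breaks, while N5-C4 forms. C9-C1 rises to a double bond. At the transition state the reacting atoms form a ring of four atoms: N5, C9, C1 and C4.

How high would the barrier be? The forecaster reasoned that a ring of four reacting atoms should give poor orbital overlap, so it expected a very high barrier. It thought that the lone pair on N5 could reach for C4 and soften this. It also reasoned that the amino group on C4 should make this carbon a weak electrophile, and that the hydroxyl group on N5 should take away some of the nitrogen's basicity.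

How long would the breaking bonds be? The forecaster expected C9-N5 to be strongly stretched, since it pictured N5 leaving C9 as its lone pair turned toward C4. It pictured the acyl group bridging between C1 and N5, and it expected C1-C4 to be elongated to a lesser degree.

Where would the saddle point lie? The forecaster reasoned that both breaking bonds would stand beyond their lengths in the reactant and that the two-carbon unit would look largely like its product. It therefore expected a late transition state.

The energies are electronic energies at B3LYP-D3/TZVP in the gas phase, each side as the set optimised it, each molecule on its own: the energies and the saddle point come from the RGD1 data set, which assigned the saddle point to this reaction with a trained classifier and reports no path followed from it at a DFT level. Ours are the bond orders (Wiberg, IAO basis) and the IAO charges, at B3LYP-D3(BJ)/def2-SVP on the set's geometries.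

What does the acyl side of the ring look like? The optimised saddle point has a C1-C4 distance of 2.13 Å at the transition state. On this length, the forecast of 1.95 Å for C1-C4 is 0.18 Å shorter than the calculated value.

And the nitrogen side? Between C9 and N5 the same structure shows a C9-N5 distance of 1.92 Å. Here the forecast of 2.25 Å for C9-N5 is 0.33 Å longer than the calculated value. The bond orders of the two breaking bonds can be set side by side: the bond order of C9-N5 at the transition state, 0.47, is larger than that of C1-C4, 0.36.

What of the new bond and the two-carbon unit? The geometry has an N5-C4 distance of 1.58 Å at the transition state, and the analysis assigns it an N5-C4 bond order of 0.78. For the bond between the two methylene carbons it finds a C9-C1 bond order of 1.36. By this measure the two-carbon unit looks less like its product than the forecaster expected.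

How far has each bond come? In shares of the change between reactant and product, N5-C4 has made 69% of its change in bond order, and C1-C4 has made 63% of its change in bond order. For the third bond, C9-N5 has made 53% of its change in bond order. On average the three forming and breaking bonds stand at 62% of their change in bond order. As to the position of the saddle point, the blind forecast that the transition state would be late holds: the saddle point is late.

What are the energies? The two sides differ by a 15.7 kcal/mol reaction energy. For the back reaction there is a reverse barrier above the separate products that comes to 51.3 kcal/mol. In the forward direction the calculation gives a barrier of 67.0 kcal/mol above the reactant. The blind forecast of 88.0 kcal/mol for the barrier lies 21.0 kcal/mol over the calculated value.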